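I start from the drawings. The first member is `[O:3]=[CH:6][CH2:2][C@@H:5]1[O:4][CH2:1]1`, the second `N[C:6](=[O:3])[CH2:2][C@@H:5]1[O:4][CH2:1]1`. Each has a three-membered ring made of C1, O4 and C5. C5 carries the methylene C2, and C2 carries the carbonyl carbon C6 with its oxygen O3. The one thing that varies is the group on C6, hydrogen in one member and amino in the other.

Where does C6 sit? It wins no new partner and gives none away. Its neighbours do: O3 on one side, C2 on the other. O3-C1 forms. C1-O4 breaks. C2-C5 breaks. The reacting atoms form a ring of six atoms at the transition state. The hydrogen member ends as `C=COCC=O`, the amino member as `C=C(N)OCC=O`.

Now the expectation from the structures alone. The forecaster reasoned that the nitrogen lone pair would push electron density onto O3. It reasoned that O3 would then be the better nucleophile toward C1 in the amino member. The forecaster also thought the nitrogen would conjugate with the emerging double bond between C6 and C2, and that part of this would already be felt at the transition state. Ring opening and the new aldehyde end were expected to cancel between the two members. The amino member should then have the lower barrier, by a moderate gap.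

I need energies now: what follows is electronic energy at ωB97M-V/def2-TZVP on geometries from B3LYP-D3(BJ)/def2-SVP in the gas phase wherever nothing else is named, with each barrier counted from the minimum at the reactant end of the path. On the ranking of the two members, the blind forecast that the amino member would have the lower barrier holds: the barrier in electronic energy above the minimum at the reactant end of the path at ωB97M-V/def2-TZVP//B3LYP-D3(BJ)/def2-SVP in the gas phase for the hydrogen member, 54.5 kcal/mol, is higher than that for the amino member, 46.9 kcal/mol. In the calculation the barrier in electronic energy above the minimum at the reactant end of the path at ωB97M-V/def2-TZVP//B3LYP-D3(BJ)/def2-SVP in the gas phase of the amino member lies 7.6 kcal/mol below that of the hydrogen member. The blind forecast of 5.0 kcal/mol for the gap by which the amino member would lie below the other, both barriers taken in electronic energy above the minimum at the reactant end of the path at ωB97M-V/def2-TZVP//B3LYP-D3(BJ)/def2-SVP in the gas phase, came out 2.6 kcal/mol too small.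

Next I look inside each transition state, and charges are IAO charges and bond orders are Wiberg bond orders in the IAO basis, at B3LYP-D3(BJ)/def2-SVP. I commit to the shared part at once: the two members are about the same in the share of its change in bond order that O3-C1 has made, the share of its change in bond order that C1-O4 has made, the charge on C1, the charge on C5 and the charge on C2, all at the transition state. As for position, the transition state is central in both members.

C2 is bonded to C6. I ask about C2-C5 next. The computed bond orders say that the share of its change in bond order that C2-C5 has made at the transition state of the hydrogen member, 20%, is larger than that at the transition state of the amino member, 14%. Within the hydrogen member, at the transition state of the hydrogen member, C1-O4 is further along than O3-C1, and at the transition state of the hydrogen member, C2-C5 is less advanced than O3-C1. Within the amino member, at the transition state of the amino member, O3-C1 is less advanced than C1-O4, and at the transition state of the amino member, C2-C5 is less advanced than O3-C1.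

O3 is the other neighbour of C6. For its charge, the charge on O3 at the transition state of the amino member, -0.38 e, is more negative than that at the transition state of the hydrogen member, -0.30 e.

Where does each step end? At the product end of the path, the reaction energy in electronic energy between the minima at the two ends of the path at ωB97M-V/def2-TZVP//B3LYP-D3(BJ)/def2-SVP in the gas phase for the amino member, 12.2 kcal/mol, is higher than that for the hydrogen member, -2.9 kcal/mol.

One reacting atom remains, the departing ring oxygen. For this atom, the charge on O4 at the transition state of the hydrogen member, -0.58 e, is more positive than that at the transition state of the amino member, -0.65 e. Does the charge on O4 go along with the barrier in this pair?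

In this pair the lower barrier in electronic energy above the minimum at the reactant end of the path at ωB97M-V/def2-TZVP//B3LYP-D3(BJ)/def2-SVP in the gas phase goes with the more negative charge on O4 at the transition state.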